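Start with what is drawn: `CC[C:6](C)=[N+:7]=[N-:4].CC(=O)O[CH:8]=[CH2:3]>>CC[C@@:6]1(C)[N:7]=[N:4][C@H:8](OC(C)=O)[CH2:3]1`. To name the two molecules, partner A is `CC[C:6](C)=[N+:7]=[N-:4]`, which bears N4, C6 and N7, and partner B is `[CH2:3]=[CH:8]OC(C)=O`, which bears C3 and C8. In partner A, C6 carries a methyl and an ethyl group and is joined to N7, which is joined to the terminal nitrogen N4. In partner B, C3 is a plain methylene end, while C8 bears one hydrogen and the oxygen of the acetate group. To reach the product `CC[C@:6]1(C)[CH2:3][C@@H:8](OC(C)=O)[N:4]=[N:7]1`, C6-C3 forms and N4-C8 forms, and C3-C8 and C6-N7 each drop to a single bond. The product ring, as drawn, has five members, with C6 now bonded to four non-hydrogen neighbours.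

What would one say from the structures alone? The forecaster reasoned that C6 should be the nucleophilic end of its molecule and should carry the main share of the top filled orbital. It thought the strongest orbital interaction would be the one between C6 and the unsubstituted C3. The forecaster expected the carbon-carbon bond to be the further developed of the two at the saddle point, and it expected the nitrogen-carbon bond to trail because its overlap should be weaker and the acetoxy group should stand in its way. The forecaster therefore guessed a typical forming distance for the carbon-carbon contact and a longer one for the nitrogen-carbon contact. For the climb, the forecaster argued that the frontier gap would not be especially small, and that the cost of bringing two molecules together should come on top of the electronic barrier.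

Now the geometry. The reacting atoms form a ring of five at the saddle point, and the optimised structure has C6-C3 at 2.23 Å and N4-C8 at 2.30 Å at the transition state. On the carbon-carbon contact, the forecast of 2.22 Å for C6-C3 came out 0.01 Å too short, which counts as a hit. The forecast of 2.50 Å for N4-C8 came out 0.20 Å too long.

How far has each new bond come? A word on terms: by bond order is meant the Wiberg bond order in the IAO basis, by charge the IAO charge, at B3LYP-D3(BJ)/def2-SVP. The analysis assigns a bond order of 0.35 for C6-C3 at the transition state and a bond order of 0.27 for N4-C8. As to which of the two has gone further, the blind forecast that C6-C3 would be further along than N4-C8 at the transition state has the numbers leaning in its favour: they put C6-C3 ahead, though not by enough on every measure for a firm call. Along the way from reactants to product, this is an early transition state, and the path has a single stage.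

Which partner hands over electrons? In the calculation, partner A has given up 0.12 e of charge at the transition state.

How high is the climb? The convention comes once: unless something else is named, an energy here is a free energy (low modes after Grimme, 1 M) at ωB97M-V/def2-TZVP on geometries from B3LYP-D3(BJ)/def2-SVP in the gas phase, and a barrier is counted from the separated molecules. The calculation finds a barrier of 27.0 kcal/mol in free energy (low modes after Grimme, 1 M) above the separated molecules at ωB97M-V/def2-TZVP//B3LYP-D3(BJ)/def2-SVP in the gas phase. Set against that number, the blind forecast of 24.0 kcal/mol for the barrier in free energy (low modes after Grimme, 1 M) above the separated molecules at ωB97M-V/def2-TZVP//B3LYP-D3(BJ)/def2-SVP in the gas phase came out 3.0 kcal/mol too low. Where does the step end? It closes with a reaction energy in free energy (low modes after Grimme, 1 M) between the separate, relaxed molecules of the two sides at ωB97M-V/def2-TZVP//B3LYP-D3(BJ)/def2-SVP in the gas phase that comes to -26.5 kcal/mol.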